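`C=[C:7](C)[O:3][N:9]=[CH2:5]`

The forecaster thought first of a one-stage shift in which C7 would bridge O3 and N9 in a three-membered arrangement. It reasoned that a closed-shell migration of this kind would have no easy orbital arrangement open to it. The migrating carbon would have to hold partial bonds to both heteroatoms at once, the forecaster argued, while the nitrogen lone pair, the imine double bond and the alkene on C7 would all have to reorganise.

What do the drawn structures themselves say? The reactant is `C=[C:7](C)[O:3][N:9]=[CH2:5]` and the product is `C=[C:7](C)[N+:9]([O-:3])=[CH2:5]`. C7 carries a methyl group and a terminal methylene group on both sides. Between the two drawings C7-O3 breaks and C7-N9 forms, while O3 stays bonded to N9. In the product N9 bears a formal positive charge and O3 a formal negative one.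

How high did the forecaster expect the barrier to be? The forecaster judged that such a bridged arrangement would be poorly stabilised, so it expected a high barrier. It thought that the alkene on C7 could spread some charge in the bridged geometry, and that the methyl group should help a little. The forecaster held that the unsubstituted C5 would offer no help on the nitrogen side.

Where did it expect the transition state to sit? The forecaster judged the conjugation of the reactant and the stabilisation of the product to be roughly balanced. It therefore expected a central transition state, and it expected both partial bonds to C7 to be stretched beyond ordinary single bonds.

What does the geometry of the saddle point look like? The reacting atoms C7, O3 and N9 form a ring of three atoms, and the calculation gives 1.63 Å for C7-N9 and 1.72 Å for C7-O3 at the transition state.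

How are the bonds and charges described there? A word on the scheme: bond orders are Wiberg bond orders in the IAO basis and charges are IAO charges, at B3LYP-D3(BJ)/def2-SVP on the data set's geometries. The calculation gives C7-N9 with a bond order of 0.60 at the transition state and C7-O3 with a bond order of 0.48. The imine bond appears as C5-N9 with a bond order of 1.73. On how far each has come: C7-N9 has made 64% of its change in bond order, and C7-O3 has made 56% of its change in bond order. The calculation also finds that on average the two forming and breaking bonds stand at 60% of their change in bond order. The charges it gives are a charge of 0.10 e on N9, a charge of 0.27 e on C7 and a charge of -0.39 e on O3.

How are the energies counted? Throughout, barriers are counted from the reactant as the data set optimised it on its own; unless something else is named they are given in electronic energy, in the gas phase, at B3LYP-D3/TZVP. The energies are the RGD1 data set's own, at B3LYP-D3/TZVP; the set assigned the saddle point to this reaction with a trained classifier and reports no path followed from it at a DFT level; bond orders and charges are ours, at B3LYP-D3(BJ)/def2-SVP on the data set's geometries.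

How high is the climb? The calculation gives a barrier of 60.4 kcal/mol in electronic energy at B3LYP-D3/TZVP in the gas phase (above the reactant as the data set optimised it on its own).

How do the two sides compare in energy? The calculation gives a reaction energy of 7.9 kcal/mol in electronic energy at B3LYP-D3/TZVP in the gas phase (between the molecules of the two sides, each as the data set optimised it on its own). For the back reaction it gives a 52.5 kcal/mol reverse barrier in electronic energy at B3LYP-D3/TZVP in the gas phase (above the product as the data set optimised it on its own). At this level the forward reaction is more uphill than the rough balance that the forecaster expected.

What became of each guess? On the barrier: the blind forecast of 45.0 kcal/mol for the barrier in electronic energy at B3LYP-D3/TZVP in the gas phase (above the reactant as the data set optimised it on its own) came out 15.4 kcal/mol too low. On the position of the transition state: the blind forecast that the transition state would be central holds: the transition state is central. On the forming bond: the blind forecast of 1.95 Å for C7-N9 at the transition state came out 0.32 Å too long. On the breaking bond: the forecast of 1.90 Å for C7-O3 came out 0.18 Å too long.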